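`CC(C)[n:7]1[n:3][n:6][c:8](C(F)(F)F)[n:2]1`

I start with the ring. It is a five-membered ring of four nitrogens and one carbon. The isopropyl group sits on N7. The trifluoromethyl group sits on C8. N2 lies between C8 and N7, and N3 and N6 form the stretch on the other side of the ring, bare of substituents.

Now the step as drawn: `CC(C)[n:7]1[n:3][n:6][c:8](C(F)(F)F)[n:2]1>>CC(C)[N-:7][N+:2]#[C:8]C(F)(F)F.[N:3]#[N:6]`.

The step drawn here, read from left to right, is a loss of dinitrogen from a 2,5-disubstituted tetrazole to a nitrile imine.

I read off what changes. C8-N6 breaks. N7-N3 breaks. That makes two bonds broken, and N3 and N6 leave as a separate molecule. In the open chain left behind, N7 carries the negative formal charge and N2 the positive one. N2 and C8 are drawn with a triple bond, and so are N3 and N6.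

The saddle point and the minima on both sides were optimised at B3LYP-D3(BJ)/def2-SVP. Every other level is a single point on those geometries. Two questions are open. How high is this saddle point at each level? How far apart do the numbers for the two ends of the path lie?

One thing comes ahead of any energy: what follows is electronic energy at B3LYP-D3(BJ)/def2-SVP in the gas phase wherever nothing else is named, with each barrier counted from the minimum at the reactant end of the path.

I take the shifts one at a time, with the three levels that share a name in order of basis set and the remaining level at the end. First, going from B3LYP-D3(BJ)/def2-SVP to ωB97X-D/def2-SVP//B3LYP-D3(BJ)/def2-SVP, in electronic energy in the gas phase, raises the barrier, counted from the minimum at the reactant end of the path, by 11.3 kcal/mol. For the second basis set, going from B3LYP-D3(BJ)/def2-SVP to ωB97X-D/def2-TZVP//B3LYP-D3(BJ)/def2-SVP, in electronic energy in the gas phase, raises the barrier, counted from the minimum at the reactant end of the path, by 7.8 kcal/mol. For the third, going from B3LYP-D3(BJ)/def2-SVP to ωB97X-D/6-311+G(d,p)//B3LYP-D3(BJ)/def2-SVP, in electronic energy in the gas phase, raises the barrier, counted from the minimum at the reactant end of the path, by 7.5 kcal/mol. I end on the remaining one: going from B3LYP-D3(BJ)/def2-SVP to ωB97M-V/def2-TZVP//B3LYP-D3(BJ)/def2-SVP, in electronic energy in the gas phase, raises the barrier, counted from the minimum at the reactant end of the path, by 7.6 kcal/mol.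

Now the barriers themselves, in the same order. My starting point is the geometry's own level, where the step has a barrier in electronic energy above the minimum at the reactant end of the path at B3LYP-D3(BJ)/def2-SVP in the gas phase that comes to 45.7 kcal/mol. Next in line is a barrier in electronic energy above the minimum at the reactant end of the path at ωB97X-D/def2-SVP//B3LYP-D3(BJ)/def2-SVP in the gas phase that comes to 57.0 kcal/mol. I write down a barrier in electronic energy above the minimum at the reactant end of the path at ωB97X-D/def2-TZVP//B3LYP-D3(BJ)/def2-SVP in the gas phase that comes to 53.5 kcal/mol. Then comes a barrier in electronic energy above the minimum at the reactant end of the path at ωB97X-D/6-311+G(d,p)//B3LYP-D3(BJ)/def2-SVP in the gas phase that comes to 53.2 kcal/mol. The list closes with a barrier in electronic energy above the minimum at the reactant end of the path at ωB97M-V/def2-TZVP//B3LYP-D3(BJ)/def2-SVP in the gas phase that comes to 53.3 kcal/mol.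

The second question remains, so I go through the same levels again for the far end of the path. The step has a reaction energy in electronic energy between the minima at the two ends of the path at B3LYP-D3(BJ)/def2-SVP in the gas phase that comes to 23.9 kcal/mol. Next in line is a reaction energy in electronic energy between the minima at the two ends of the path at ωB97X-D/def2-SVP//B3LYP-D3(BJ)/def2-SVP in the gas phase that comes to 32.3 kcal/mol. I write down a reaction energy in electronic energy between the minima at the two ends of the path at ωB97X-D/def2-TZVP//B3LYP-D3(BJ)/def2-SVP in the gas phase that comes to 25.8 kcal/mol. Then comes a reaction energy in electronic energy between the minima at the two ends of the path at ωB97X-D/6-311+G(d,p)//B3LYP-D3(BJ)/def2-SVP in the gas phase that comes to 26.7 kcal/mol. The list closes with a reaction energy in electronic energy between the minima at the two ends of the path at ωB97M-V/def2-TZVP//B3LYP-D3(BJ)/def2-SVP in the gas phase that comes to 25.5 kcal/mol.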